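`CO[C:1](=[O:4])[N-:5][N+:6]#[C:7]COC(C)=O>>CO[c:1]1[o:4][c:7](COC(C)=O)[n:6][n:5]1`

`CO[C:1](=[O:4])[N-:5][N+:6]#[C:7]c1ccc(C(F)(F)F)cc1>>CO[c:1]1[o:4][c:7](-c2ccc(C(F)(F)F)cc2)[n:6][n:5]1`

Each of the two reactions drawn here, read from left to right, is a ring closure of an N-acyl nitrile imine to a 1,3,4-oxadiazole.

Both reactions start from the same reacting chain. A methoxycarbonyl group has its carbonyl carbon C1 double-bonded to the oxygen O4 and single-bonded to N5, which carries the negative charge as drawn. N5 is bonded to N6, which carries the positive charge, and N6 is triple-bonded to C7. The one new bond is C7-O4: the carbonyl oxygen attaches to the other end of the chain, and that closes the ring. No bond breaks as drawn. The remaining changes are a reshuffling of bonds along the chain: C1-O4 drops to a single bond, N5-C1 gains double-bond character, and C7-N6, a triple bond in the reactant, ends up as a bond of the ring. The product ring has five members: two carbons, two adjacent nitrogens and one oxygen. The one thing changed is the group on C7, an atom that gains a bond in this step, so the group sits directly on a reacting atom. In the acetoxymethyl member that group is a methylene carrying an acetate ester through its oxygen, and the methylene carbon is the atom bonded to C7. In the 4-(trifluoromethyl)phenyl member it is a benzene ring bonded to C7 through one ring carbon, with the trifluoromethyl group on the ring carbon opposite. The products are oxadiazoles with the methoxy group on C1 and the acetoxymethyl group or the 4-(trifluoromethyl)phenyl group on C7.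

A gap is called only where it is larger than 1.0 kcal/mol; the level B3LYP-D3(BJ)/def2-SVP and the gas phase apply to every barrier here; both members' barriers are counted from the reactant at its lowest located minimum; one set of geometries, from B3LYP-D3(BJ)/def2-SVP, serves both kinds of energy, and the harmonic frequencies come from there too; the zero-point-corrected energy is the electronic energy plus the zero-point energy of the harmonic vibrations.

In electronic energy the calculation gives 10.6 kcal/mol for the acetoxymethyl member and 9.2 kcal/mol for the 4-(trifluoromethyl)phenyl member; the gap is 1.4 kcal/mol, and the lower barrier is the 4-(trifluoromethyl)phenyl member's.

The barriers in the zero-point-corrected energy are 10.3 kcal/mol for the acetoxymethyl member and 8.9 kcal/mol for the 4-(trifluoromethyl)phenyl member, a gap of 1.4 kcal/mol with the 4-(trifluoromethyl)phenyl member as the lower.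

Between electronic energy and the zero-point-corrected energy the two barriers move by -0.3 kcal/mol (the acetoxymethyl member) and -0.3 kcal/mol (the 4-(trifluoromethyl)phenyl member); the gap, the 4-(trifluoromethyl)phenyl member's barrier less the acetoxymethyl member's, stays at -1.4 kcal/mol: unchanged to the tenth.

For the 56 pairs counted in this class, which 53 reactions make up, a barrier's move has a median size of 0.4 kcal/mol, a gap's move one of 0.1 kcal/mol, and eight of ten gaps move by no more than 0.1 kcal/mol; where the gap is called in electronic energy, in 28 pairs, the order holds in the zero-point-corrected energy in 28, turns in none and is too close to call in none; this pair is one of those counted.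

Where a further pair of the class comes in, the gap in the zero-point-corrected energy is estimated as the gap in electronic energy, plus or minus 0.1 kcal/mol in eight cases of ten; the barriers themselves move at least twice as far: 0.4 kcal/mol in the median against 0.1 kcal/mol; what is counted is what the change of the kind of energy does to a pair's gap, not the error of the harmonic treatment.

This pair's gap moves by 0.0 kcal/mol, within the allowance of 0.1 kcal/mol; the order of the two holds, with the 4-(trifluoromethyl)phenyl member the lower in electronic energy as in the zero-point-corrected energy.

How often such an estimate holds was counted on some computed cases of the class; for further cases it may hold less often.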